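Which ring of atoms carries the bond changes in `CC(=O)/[CH:7]=[N+:2](/C)[O-:3].COC[C:1]#[N:8]>>COC[C:1]1=[N:8][C@@H:7](C(C)=O)[N:2](C)[O:3]1`? As drawn, from left to right, this step is a 1,3-dipolar cycloaddition of a nitrone to a nitrile.

At the saddle point the reacting atoms C7, N2, O3, C1 and N8 form a ring of five atoms, and the carbonyl of the acetyl group is s-trans to the reacting C7-N2 double bond. Three of these atoms come from one molecule and two from the other.

What does the nitrone bring to that ring? In `CC(=O)/[CH:7]=[N+:2](/C)[O-:3]`, C7 is double-bonded to N2, and N2 is single-bonded to O3. C7 bears one hydrogen and an acetyl group. N2 bears a methyl group and a formal positive charge, and O3 bears a formal negative charge. The carbonyl of the acetyl group carries no atom label, and none of its bonds is on the list of those that change.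

What does the nitrile bring? In `COC[C:1]#[N:8]`, C1 is triple-bonded to N8. N8 is a terminal atom with no substituent. C1 bears a methoxymethyl group, a methylene joined through oxygen to a methyl group.

Which new bonds join the two molecules? Two bonds form: C7-N8 joins the nitrone carbon to the nitrile nitrogen, and O3-C1 joins the nitrone oxygen to the nitrile carbon. No bond is drawn as breaking.

Which bonds of the reactants change as drawn? C7-N2 drops to a single bond. N8-C1 drops to a double bond. N2-O3 is drawn as a single bond on each side of the arrow.

What is new in the product? In `COC[C:1]1=[N:8][C@@H:7](C(C)=O)[N:2](C)[O:3]1`, C7-N8 and O3-C1 close a ring of five atoms. The formal charges of N2 and O3 are gone. C7 is a stereocentre, bearing its hydrogen and acetyl group between N2 and N8. C1 bears the methoxymethyl group between O3 and N8.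

Both barriers count from the separated molecules, at B3LYP-D3(BJ)/def2-SVP in the gas phase, with geometries and harmonic frequencies of that level; in this class two molecules meet at the saddle point. The energy that vibrations keep at absolute zero, the zero-point energy, differs between starting point and saddle point: that difference is added. A correction of +1.0 kcal/mol leads from 11.2 kcal/mol in electronic energy to 12.2 kcal/mol with zero-point energy. Four in five of 49 counted reactions of the class show a correction from +1.1 kcal/mol to +1.7 kcal/mol, median +1.5 kcal/mol. A margin of 0.4 kcal/mol around the electronic barrier plus 1.5 kcal/mol took in at least four in five of these reactions: keep it for a further reaction. Here: 12.7 kcal/mol by the sum, 12.2 kcal/mol by the calculation: 0.5 kcal/mol apart, outside the margin.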